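In `COC(=O)C[C:5]#[N+:7][S-:1].C/[CH:6]=[CH:9]/CC#N>>COC(=O)C[C:5]1=[N:7][S:1][C@@H:6](C)[C@@H:9]1CC#N` the bonds to be made are C5-C9 and S1-C6, and none is broken outright. The step drawn here, read from left to right, is a 1,3-dipolar cycloaddition of a nitrile sulfide to an alkene. The nitrile sulfide `COC(=O)C[C:5]#[N+:7][S-:1]` has a chain of three atoms, C5, N7 and S1, as its reacting unit. C5 is triply bonded to N7, which bears the formal positive charge, and S1 is a terminal atom with N7 as its single neighbour and the formal negative charge on it. The remaining substituent on C5 is a methylene group, which leads on to a methyl ester group. The alkene `C/[CH:6]=[CH:9]/CC#N` has its double bond between C9 and C6, drawn trans. C6 carries a methyl group and one hydrogen; C9 carries one hydrogen and a methylene group that ends in a cyano group. The drawn pairing of the ends joins C5 to C9 and S1 to C6: the carbon end of the nitrile sulfide meets the alkene carbon with the cyanomethyl substituent, and the sulfur end meets the alkene carbon with the methyl group. C5-N7 is drawn triple in the reactant and double in the product, and C9-C6 drops to a single bond. The ester group and the cyano group take part in none of these bond changes. The product `COC(=O)C[C:5]1=[N:7][S:1][C@@H:6](C)[C@@H:9]1CC#N` holds a new five-membered ring of one sulfur, one nitrogen and three carbons, and it bears no formal charges. Within that ring C5 keeps its ester-bearing methylene group and a double bond to N7, S1 is bonded to N7 and C6, and C6 and C9 are now stereocentres, each with its hydrogen and its original substituent. Counted from the separated molecules; in this class two molecules meet at the saddle point; all at B3LYP-D3(BJ)/def2-SVP, geometries and harmonic frequencies too, as ideal gases at 298.15 K and 1 atm each. Added here are the changes in zero-point energy and thermal enthalpy and the entropy term, which is minus the temperature times the change in entropy. In electronic energy 2.4 kcal/mol, in free energy 17.9 kcal/mol: this reaction's correction comes to +15.5 kcal/mol. By itself the entropy term is +14.8 kcal/mol: two molecules that moved freely are one unit at the saddle point, and that motion is now vibration. 491 reactions counted for the class: a median correction of +13.3 kcal/mol, four in five between +12.2 kcal/mol and +14.8 kcal/mol; here it lies over that range. Adding 13.3 kcal/mol to the electronic barrier of each of these reactions gave the one in free energy to within 1.5 kcal/mol in at least four cases in five: the margin to keep. Here: 15.7 kcal/mol by the sum, 17.9 kcal/mol by the calculation: 2.2 kcal/mol apart, outside the margin.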